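You showed me a chain of two computed steps that joins an amide and dihydrogen to a four-membered ring; how do I read it from the drawings, and how high are its barriers?

Look at the drawing before anything changes. The first side holds two molecules, `C=CNC(C)=O` and `[H][H]`. With labels on the atoms that take part, the amide reads `C[C:3](=[O:7])[NH:2][CH:4]=[CH2:5]`. C3 is the carbonyl carbon: it bears a methyl group, a double bond to O7 and a single bond to N2. N2 carries one hydrogen and a vinyl group, in which C4 is the carbon on nitrogen and C5 the methylene end, and these two carbons are joined by a double bond. The second molecule is dihydrogen, `[H][H]`, whose two atoms are Ha and Hb. A word on the labels comes next, and then the balance that they give.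

Our convention, and no finding, settles which of several like atoms carries a label into the next step; apart from that an atom keeps its label through the whole chain. From the first structure to the last, by the labels: C3-Ha, N2-Hb, C3-C4 and O7-C5 are there at the end and were not at the start; Ha-Hb and C3-N2 were there at the start and are not at the end.

That leaves several things to ask. Which of these changes belongs to which step? What molecules stand between? How far has each bond come at each saddle point, and how high does each saddle point lie?

Take the first step. In step 1 C3-Ha and N2-Hb form and Ha-Hb and C3-N2 break. Read that against the drawing: the amide is cut between its carbonyl carbon and its nitrogen, and in the products each fragment carries one atom of the dihydrogen. The product side is `CC=O` and `C=CN`, with labels `C[CH:3]=[O:7]` and `[NH2:2][CH:4]=[CH2:5]`. In the aldehyde C3 keeps its methyl group and its double bond to O7, and Ha sits where N2 was. In the amine N2 carries two hydrogens, Hb among them, and the vinyl group with its double bond between C4 and C5 stands unchanged. Neither side has a ring, but at the saddle point the reacting atoms, C3, N2, Hb and Ha, form a ring of four atoms. How do the four bonds of that ring look there? The optimised saddle point has C3-Ha at 1.58 Å and N2-Hb at 1.28 Å and Ha-Hb at 1.06 Å and C3-N2 at 1.69 Å at the saddle point of step 1. A second measure is the bond order. The bond orders are of Wiberg's kind, in the IAO basis and the charges are IAO charges, at B3LYP-D3(BJ)/def2-SVP on the data set's geometries. For the two forming bonds the calculation finds a bond order of 0.35 for C3-Ha at the saddle point of step 1 and a bond order of 0.42 for N2-Hb. The two breaking bonds show a bond order of 0.34 for Ha-Hb and a bond order of 0.66 for C3-N2.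

Now the energy. A barrier counts from the side before its step, each molecule optimised on its own, and stands, like every energy here, at B3LYP-D3/TZVP in the gas phase; all are electronic energies, without zero-point or thermal corrections. Energies: the RGD1 data set's own, at B3LYP-D3/TZVP; bond orders and charges: ours, at B3LYP-D3(BJ)/def2-SVP on its geometries; the set tied each saddle point to its reaction by a trained classifier and reports no path followed from any of them at a DFT level. What does it cost to reach this ring of four reacting atoms? The computed answer is a barrier of 68.6 kcal/mol for step 1. Between the two sides stands a reaction energy of 5.3 kcal/mol for step 1.

The second step takes up these two molecules as its reactants. In `C[CH:3]=[O:7]` there is a double bond between C3 and O7; in `[NH2:2][CH:4]=[CH2:5]` there is one between C4 and C5. In step 2 C3-C4 and O7-C5 form. Two double bonds laid side by side and joined at both ends close a ring. The product is `CC1OCC1N`, with labels `C[CH:3]1[O:7][CH2:5][CH:4]1[NH2:2]`. It is one molecule with one ring of four atoms, three carbons and one oxygen. Going round it, C3 is bonded to O7, O7 to C5, C5 to C4, and C4 to C3. Outside the ring C3 bears the methyl group and Ha, and C4 bears the amino group of N2, with Hb on it. C4-C5 drops to a single bond, and C3-O7 drops to a single bond.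

At the saddle point the reacting atoms form a ring of four atoms here too. How close have the two pairs of atoms come there? In the optimised structure one finds C3-C4 at 1.98 Å and O7-C5 at 2.01 Å at the saddle point of step 2. The bond orders of the new bonds come out as a bond order of 0.44 for C3-C4 and a bond order of 0.35 for O7-C5. The other two bonds of the ring show a bond order of 1.24 for C4-C5 and a bond order of 1.24 for C3-O7. For the climb the calculation returns a barrier of 65.8 kcal/mol for step 2. Next to it stand a reaction energy of 4.4 kcal/mol for step 2 and, for the opposite direction, a reverse barrier of 61.4 kcal/mol for step 2.

With the last side reached, the two steps can be laid on one scale. No number here says that a molecule would take this road. Each step stands in the data set as an entry of its own, and we have laid them end to end: one entry's product side is the next entry's reactant side, and its energies in the two entries agree within 0.05 kcal/mol. Set the two steps side by side: the largest barrier is step 1's, 68.6 kcal/mol; the largest rise, 71.1 kcal/mol, runs from the starting molecules to step 2's saddle point: judged by electronic energy, no step of this chain is called the slowest. On the height of the second saddle point: the saddle point of step 2 lies 71.1 kcal/mol above the starting molecules: the products of step 1 lie 5.3 kcal/mol above the starting molecules, and step 2's barrier of 65.8 kcal/mol comes on top of that. The highest point of this chain is the saddle point of step 2, 71.1 kcal/mol above the starting molecules. As for the last side, this chain ends 9.7 kcal/mol above the starting molecules. From the starting molecules to the saddle point of step 2 this chain rises by 71.1 kcal/mol: the largest rise from any of its points to a later saddle point. And for the pair between the two steps, `CC=O` and `C=CN`: the way on from the products of step 1, 65.8 kcal/mol to get over step 2's saddle point, is higher than the way back, 63.3 kcal/mol to get over step 1's.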